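What happens in this step, and how high is its barrier?

Start with the drawing, which shows the groups around the reacting atoms: `c1cc2CN(C(=O)c3cc(N4c5c(CC4)cccc5)c(OC[CH:7]=[CH2:5])[c:4]c3O)Cc2cc1>>c1c2c(ccc1)N(CC2)c1cc(C(=O)N2Cc3c(cccc3)C2)c(O)[c:4]2[C@H:7]([CH2:5])COc12`. C4, the carbon with the open valence, sits on the benzene ring between the carbon bearing the hydroxyl group and the carbon bearing the allyloxy group. The ether oxygen of that group is joined to a methylene group, and that methylene group is joined to C7, which carries a double bond to the terminal C5. In the product C7-C4 is a new bond, C5-C7 becomes single, and C5 is a methylene end with the open valence.

This is a five-membered ring closure by an aryl radical onto an allyl group.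

Before any numbers, consider what the forecaster made of these structures. The forecaster reasoned that the barrier would mainly reflect the cost of bending the allyl arm toward the radical orbital. It reasoned that cyclisations of this type are very fast, which should keep that cost down. The forecaster reasoned that a strongly exothermic step should have an early transition state with a long forming bond. It judged that the tether should pull the atoms together and make that bond a little shorter than in an intermolecular addition.

Now take the geometry. The alkene in the reactant has C5-C7 at 1.32 Å at the path's start. The saddle point shows C7-C4 at 2.33 Å at the transition state, alongside C5-C7 at 1.34 Å at the saddle point. The guess of 2.29 Å for C7-C4 proved 0.04 Å too short. In the product the optimised structure shows C7-C4 of length 1.52 Å at the path's product end and C5-C7 at 1.48 Å in the path's last minimum.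

So how high is the climb? For the energies, numbers mean gas-phase electronic energy, counted from the minimum at the start of the path. Both geometries and energies were computed with a neural network potential named OrbMol v2. This ring closure has a 2.0 kcal/mol barrier. The blind forecast of 5.5 kcal/mol for the barrier turned out 3.5 kcal/mol too high. The step as a whole has a reaction energy that comes to -35.9 kcal/mol from one end of the path to the other. The barrier belongs to one initial conformer. The potential was built to copy ωB97M-V with def2-TZVPD.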